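`C[C:1]1=[C:9](F)[CH2:3][N:4]=[N:7][CH2:2]1>>C[C:1]([C:9](F)=[CH2:3])=[CH2:2].[N:4]#[N:7]`

`CC(C)C[C:9]1=[C:1](C)[CH2:2][N:7]=[N:4][CH2:3]1>>CC(C)C[C:9]([C:1](C)=[CH2:2])=[CH2:3].[N:4]#[N:7]`

One class holds both reactions shown: taken from left to right as drawn, either one is a retro-Diels-Alder loss of dinitrogen from a 3,6-dihydropyridazine to a diene.

The fluoro member and the isobutyl member share one kind of ring on the left-hand side: six atoms running C1, C9, C3, N4, N7, C2, with double bonds between C1 and C9 and between N4 and N7, and with a methyl group on C1. C2 and C3 are the two methylene carbons of this ring, each bonded to one nitrogen. The right-hand side of each reaction has two molecules: an open-chain diene and dinitrogen. The bonds C3-N4 and C2-N7 are gone on that side, which opens the ring and frees the nitrogen pair. C3-C9 rises to a double bond, C1-C2 rises to a double bond, and C9-C1 drops to a single bond, giving the diene chain C3, C9, C1, C2. N7-N4 is a triple bond in dinitrogen. One group is changed between the members: a fluoro group on C9 in the fluoro member, an isobutyl group on C9 in the isobutyl member. On the left-hand side this group stands on a ring carbon of the C1-C9 double bond, an atom bonded directly to C3, whose bond to N4 breaks, while C1 lies between it and C2. On the right-hand side it stands on C9 as an inner carbon of the diene, next to the methylene end C3.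

Reactants and products keep the structures optimised at B3LYP-D3(BJ)/def2-SVP, where their harmonic frequencies are computed as well; a reaction energy is, for both members, the difference between the separate, relaxed molecules of the two sides, left-hand side subtracted from right-hand side; two reaction energies within 1.0 kcal/mol of each other are too close to call; otherwise the more negative one is named as the lower; only the kind of energy changes; level and medium stay B3LYP-D3(BJ)/def2-SVP and the gas phase; each free energy is that of ideal gases at 1 atm and 298.15 K; one molecule ends as two in both reactions: translation and rotation are gained at the cost of vibration, a gain of entropy that the free energy counts and the electronic energy does not.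

The fluoro member has a reaction energy of -33.4 kcal/mol in electronic energy, the isobutyl member one of -28.9 kcal/mol, so that the fluoro member lies 4.5 kcal/mol lower.

The fluoro member's reaction energy in free energy amounts to -47.5 kcal/mol, the isobutyl member's to -43.2 kcal/mol, so that the fluoro member lies 4.3 kcal/mol lower.

Subtracting the fluoro member's reaction energy from the isobutyl member's gives the energy of a formal exchange: the isobutyl member's reaction forwards, the fluoro member's backwards.

The fluoro member's reaction energy shifts by -14.1 kcal/mol between electronic energy and free energy; the isobutyl member's shifts by -14.3 kcal/mol; the difference reads +4.5 kcal/mol in electronic energy and +4.3 kcal/mol in free energy and so changes by 0.2 kcal/mol.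

Within the class (315 counted pairs from 253 reactions), one reaction energy shifts by 14.8 kcal/mol and a pair's difference by 0.4 kcal/mol (median sizes); in eight pairs out of ten the difference changes by 0.8 kcal/mol at most; a lower member can be named in electronic energy in 240 pairs: in free energy the same member is lower in 216, the other in none, and the call is too close in 24; this pair is one of the pairs counted for the class.

If a further pair from the class is to be judged, take the difference as it stands in electronic energy and use that value in free energy: eight pairs out of ten stay within 0.8 kcal/mol; the ranking is kept in 216 of 240 ranked pairs; a difference changes by 0.4 kcal/mol in the median, a reaction energy on its own shifts by 14.8 kcal/mol: at least twice as much; what is measured is the change of the kind of energy, not the error of the harmonic treatment.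

Carried over unchanged, this pair's difference would be off by 0.2 kcal/mol, within the 0.8 kcal/mol allowed; in electronic energy as in free energy, the lower reaction energy belongs to the fluoro member.

How often such an estimate holds was counted on some computed cases of the class; for further cases it may hold less often.

With the geometries unchanged, a better level, ωB97M-V/def2-TZVP, gives electronic reaction energies of -38.9 kcal/mol for the fluoro member and -34.6 kcal/mol for the isobutyl member.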